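Two bonds have to form and one has to break in `CO[Si:8]C.c1ccc([SiH3:1])cc1>>CO[Si@@H:8](C)[SiH2:1]c1ccccc1`: the new bonds are Si8-Si1 and Si8-H1, and Si1-H1 is lost. As drawn, from left to right, this step is an insertion of a silylene into the Si-H bond of a hydrosilane. On the left side, Si8 carries a methoxy group and a methyl group and no hydrogen, while Si1 carries a phenyl ring and three hydrogens, one of them H1. On the right side, Si8 has four neighbours: the methoxy oxygen, the methyl carbon, Si1 and the former H1. Si1 keeps its phenyl ring and two hydrogens. H1 thus moves from one silicon atom to the other in the same step that joins the two.

How high is the saddle point on the way from the complex of the two partners to this product? What becomes of that height when the kind of energy is exchanged, when the level of theory is exchanged, and when a continuum medium surrounds the step?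

For the figures that answer these questions, what follows is electronic energy at ωB97M-V/def2-TZVP on geometries from B3LYP-D3(BJ)/def2-SVP in the gas phase, with each barrier counted from the complex of the two partners, wherever nothing else is named. For the step as drawn, the calculation finds a barrier that comes to 11.1 kcal/mol above the complex of the two partners, in electronic energy at ωB97M-V/def2-TZVP//B3LYP-D3(BJ)/def2-SVP in the gas phase.

Now the kind of energy is exchanged. The saddle point next stands at a barrier that comes to 11.0 kcal/mol above the complex of the two partners, in electronic energy with zero-point energy at ωB97M-V/def2-TZVP//B3LYP-D3(BJ)/def2-SVP in the gas phase. The step then shows a barrier that comes to 9.9 kcal/mol above the complex of the two partners, in enthalpy at ωB97M-V/def2-TZVP//B3LYP-D3(BJ)/def2-SVP in the gas phase. Turning to the free energy, the computed step has a barrier that comes to 13.1 kcal/mol above the complex of the two partners, in free energy (harmonic, 1 atm) at ωB97M-V/def2-TZVP//B3LYP-D3(BJ)/def2-SVP in the gas phase. A different treatment of the low modes brings a barrier that comes to 12.4 kcal/mol above the complex of the two partners, in free energy (low modes after Grimme, 1 atm) at ωB97M-V/def2-TZVP//B3LYP-D3(BJ)/def2-SVP in the gas phase.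

The standard state of a free energy for dissolved species is the reference concentration at which each species is taken to be present. On that footing the step has a barrier that comes to 13.1 kcal/mol above the complex of the two partners, in free energy (harmonic, 1 M) at ωB97M-V/def2-TZVP//B3LYP-D3(BJ)/def2-SVP in the gas phase. The other treatment of the low modes brings a barrier that comes to 12.4 kcal/mol above the complex of the two partners, in free energy (low modes after Grimme, 1 M) at ωB97M-V/def2-TZVP//B3LYP-D3(BJ)/def2-SVP in the gas phase.

The structures now stay in place and only the method for their energies is exchanged. Level after level on the same structures (the saddle point and the minima on both sides, from B3LYP-D3(BJ)/def2-SVP), the barrier in electronic energy above the complex of the two partners in the gas phase reads 12.2 kcal/mol at B3LYP-D3(BJ)/def2-SVP, 10.7 kcal/mol at M06-2X/def2-TZVP, 6.1 kcal/mol at PBE0-D3(BJ)/def2-SVP, 4.5 kcal/mol at PBE0-D3(BJ)/def2-TZVP and 11.1 kcal/mol at ωB97M-V/def2-TZVP. Each of these values can be set against the level that produced the geometries. With B3LYP-D3(BJ)/def2-SVP as the reference, M06-2X/def2-TZVP//B3LYP-D3(BJ)/def2-SVP gives a barrier, counted from the complex of the two partners, that is 1.5 kcal/mol lower, in electronic energy in the gas phase. Next, with B3LYP-D3(BJ)/def2-SVP as the reference, PBE0-D3(BJ)/def2-SVP//B3LYP-D3(BJ)/def2-SVP gives a barrier, counted from the complex of the two partners, that is 6.1 kcal/mol lower, in electronic energy in the gas phase. The remaining comparison is this one: with B3LYP-D3(BJ)/def2-SVP as the reference, PBE0-D3(BJ)/def2-TZVP//B3LYP-D3(BJ)/def2-SVP gives a barrier, counted from the complex of the two partners, that is 7.7 kcal/mol lower, in electronic energy in the gas phase.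

Continuum media come at the end of the survey. The barrier, counted from the complex of the two partners, moves by 0.2 kcal/mol on the way from the gas phase into a conductor-like polarizable continuum model of acetonitrile, at B3LYP-D3(BJ)/def2-SVP, in electronic energy: the two values count as about the same. With the other model of that medium, the barrier, counted from the complex of the two partners, moves by 0.6 kcal/mol on the way from the gas phase into the SMD (solvation model based on density) continuum model of acetonitrile, at B3LYP-D3(BJ)/def2-SVP, in electronic energy: the two values count as about the same. Turning to the second medium, the barrier, counted from the complex of the two partners, moves by 0.1 kcal/mol on the way from the gas phase into a conductor-like polarizable continuum model of toluene, at B3LYP-D3(BJ)/def2-SVP, in electronic energy: the two values count as about the same. With its other model, the barrier, counted from the complex of the two partners, moves by 0.3 kcal/mol on the way from the gas phase into the SMD (solvation model based on density) continuum model of toluene, at B3LYP-D3(BJ)/def2-SVP, in electronic energy: the two values count as about the same.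

The step leads to `CO[Si@@H](C)[SiH2]c1ccccc1`. The path has a -34.7 kcal/mol reaction energy between the minima at the two ends of the path, in electronic energy at B3LYP-D3(BJ)/def2-SVP in the gas phase. The path also shows a -34.1 kcal/mol reaction energy between the minima at the two ends of the path, in electronic energy at ωB97M-V/def2-TZVP//B3LYP-D3(BJ)/def2-SVP in the gas phase.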